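What does one group on one alkene carbon do to this ring closure, to its barrier and to its transition state? Look at the methyl member, `C=CC[N+:9](=[CH2:2])[O-:6].C/[CH:4]=[CH:3]/C>>C=CC[N:9]1[CH2:2][C@@H:4](C)[C@H:3](C)[O:6]1`, and then at the methoxy member, `C=CC[N+:9](=[CH2:2])[O-:6].CO/[CH:3]=[CH:4]/C>>C=CC[N:9]1[CH2:2][C@H:4](C)[C@@H:3](OC)[O:6]1`.

Read the drawings with me. Both members share `C=CC[N+:9](=[CH2:2])[O-:6]`, where N9 carries a formal positive charge, O6 a formal negative charge, and C2 is double-bonded to N9. C2-C4 forms and O6-C3 forms, and a ring of five atoms closes through N9. Along the way, C2-N9 drops to a single bond and C4-C3 drops to a single bond.

Where is the change? It sits on C3, which carries the methyl group in one member and the methoxy group in the other. C3 is itself an atom that gains a bond, the one to O6. C4 carries a methyl group in both members.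

That leaves you with open questions. Does the barrier respond at all, and in which direction? Does the bond at C3 look different at the transition state? Does the bond at C4 respond too?

Take the energies now: what follows is electronic energy at ωB97M-V/def2-TZVP on geometries from B3LYP-D3(BJ)/def2-SVP in the gas phase, with each barrier counted from the separated molecules, wherever nothing else is named. For this pair, from the methyl member to the methoxy member the barrier in electronic energy above the separated molecules at ωB97M-V/def2-TZVP//B3LYP-D3(BJ)/def2-SVP in the gas phase goes down by 3.3 kcal/mol, from 15.0 kcal/mol to 11.7 kcal/mol.

Now you can turn to the transition states, and you need one definition for them: bond orders are Wiberg bond orders in the IAO basis, at B3LYP-D3(BJ)/def2-SVP. Where on the path does each structure stand? In the calculation, the transition state is early in both members.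

Begin with the bond at the changed atom. How long is O6-C3 in each member? O6-C3 at the transition state of the methyl member, 2.16 Å, is shorter than that bond at the transition state of the methoxy member, 2.23 Å.

Then go to C4, the other end of the alkene. The optimised methyl structure has C2-C4 at 2.17 Å at the transition state of the methyl member, and the optimised methoxy structure has C2-C4 at 2.14 Å at the transition state of the methoxy member.

And how do the members compare in the progress of these two bonds? The two members are about the same in the share of its change in bond order that C2-C4 has made and the share of its change in bond order that O6-C3 has made, all at the transition state.

Where does the step end? Both members end in the ring drawn above, and the reaction energy in electronic energy between the separate, relaxed molecules of the two sides at ωB97M-V/def2-TZVP//B3LYP-D3(BJ)/def2-SVP in the gas phase for the methoxy member, -40.9 kcal/mol, is lower than that for the methyl member, -35.6 kcal/mol.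

Now look at the same two saddle points once more, with the energies taken from the geometry's own method: the barrier in electronic energy above the separated molecules at B3LYP-D3(BJ)/def2-SVP in the gas phase for the methoxy member, 5.9 kcal/mol, is lower than that for the methyl member, 9.6 kcal/mol.

Does the O6-C3 distance at the transition state go along with the barrier in this pair?

In this pair the lower barrier in electronic energy above the separated molecules at ωB97M-V/def2-TZVP//B3LYP-D3(BJ)/def2-SVP in the gas phase goes with the longer O6-C3 distance at the transition state.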